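Look at the drawing with me: `[CH:7]#[N+:1][CH2-:9].CCS[CH:5]=[CH2:3]>>CCS[C@@H:5]1[CH2:9][N:1]=[CH:7][CH2:3]1`. As drawn, from left to right, this step is a 1,3-dipolar cycloaddition of a nitrile ylide to an alkene. What sits on the reacting atoms? On the alkene, C5 carries a sulfur atom with an ethyl group, and C3 is the methylene end. On the nitrile ylide, C7 bears one hydrogen and C9 is a methylene end with a formal negative charge, while the formal positive charge stands on N1, between them. Which bonds are new on the product side? You find two: C7-C3 forms, joining the hydrogen-bearing ylide carbon to the methylene end of the alkene, and C9-C5 forms, joining the ylide's methylene carbon to the sulfur-bearing carbon. And which are gone? No pair of atoms loses its connection: C3-C5 drops to a single bond, and the ylide's carbon-nitrogen triple bond appears as a double bond. The product is one molecule, a five-membered ring with one nitrogen atom, and it carries no formal charge. C5 is a stereocentre there, drawn with one configuration. The two reaction energies told here are taken between the separate, relaxed molecules of the two sides, as the product side's energy less the reactant side's; geometries, harmonic frequencies and energies are all computed at B3LYP-D3(BJ)/def2-SVP in the gas phase; in this class two molecules become one. A correction of +6.7 kcal/mol leads from this step's reaction energy of -69.7 kcal/mol in electronic energy to -63.0 kcal/mol with zero-point energy. Zero-point energy is what vibrations hold even at absolute zero; one molecule made from two has more vibrations than the two had together. Class aside, over 22,029 computed steps in which two molecules become one, none larger than 28 non-hydrogen atoms, the corrections have their median at +4.5 kcal/mol; +3.4 kcal/mol to +5.6 kcal/mol holds four in five; a step of an unknown class can go by this: add 4.5 kcal/mol to its electronic reaction energy, give or take 1.1 kcal/mol. That margin comes from the classes counted, most of them cycloadditions, and holds less often outside them. In this class by itself 262 steps are counted: a median correction of +6.1 kcal/mol, with four in five from +5.6 kcal/mol to +6.6 kcal/mol; the step told here stands over that range. To estimate the reaction energy with zero-point energy of a further step of this class, add 6.1 kcal/mol to its electronic reaction energy and allow 0.5 kcal/mol, as far as that range reaches from the median; such a margin covers the correction alone and says nothing of how accurate either reaction energy is. The coarser rule, worked on this step, gives -65.2 kcal/mol where the calculation has -63.0 kcal/mol: 2.2 kcal/mol apart, outside the coarser rule's margin of 1.1 kcal/mol. By the class's median, -69.7 kcal/mol plus 6.1 kcal/mol, the estimate for this step is -63.6 kcal/mol: a gap of 0.6 kcal/mol to the computed -63.0 kcal/mol, outside the class's margin of 0.5 kcal/mol; of the two the class's rule lands nearer.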